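`C[C:4]1=C[CH:8]=[CH:2][C:3]1=O`

Both reactions start from the same frame: a five-membered ring with a ketone at C3, a methyl group on C4 and two ring double bonds. Both do the same thing with it. In `C[C:4]1=C[CH:8]=[CH:2][C:3]1=O>>C[C:4]1=C[CH:8]1[CH:2]=[C:3]=O` the C3-C4 bond breaks and a new bond C4-C8 forms. What comes out is a three-membered ring that carries a ketene side chain built from C2 and C3. The reacting atoms C4, C8, C2 and C3 make up a ring of four atoms at the transition state.

The one change is the group on C8. The hydrogen member `C[C:4]1=C[CH:8]=[CH:2][C:3]1=O` has a hydrogen there, and the amino member `C[C:4]1=C[C:8](N)=[CH:2][C:3]1=O` has an amino group. C8 is one of the atoms that takes on a new bond, and the changed group sits directly on that reacting atom. In the product `CC1=C[C@@]1(N)C=C=O` the amino group ends up on the small ring.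

What does the amino group do to the barrier? How long are the two bonds at each saddle point? How evenly do they change, and where does each step end?

A word on the energies before any of them: barriers are counted from the minimum at the reactant end of the path; unless something else is named they are given in electronic energy, in the gas phase, at ωB97M-V/def2-TZVP//B3LYP-D3(BJ)/def2-SVP. On the barrier, the calculation finds that going from the hydrogen member to the amino member lowers the barrier in electronic energy above the minimum at the reactant end of the path at ωB97M-V/def2-TZVP//B3LYP-D3(BJ)/def2-SVP in the gas phase by 2.3 kcal/mol, from 80.8 kcal/mol to 78.5 kcal/mol.

Now the two transition states, bond by bond. The amino group stands on C8. The bond to ask about at that atom is the one that forms to C4. In the optimised structures, C4-C8 at the transition state of the hydrogen member, 1.82 Å, is shorter than C8-C4 at the transition state of the amino member, 1.87 Å. The other bond is the one that opens the five-membered ring, and here C3-C4 at the transition state of the hydrogen member, 2.20 Å, is shorter than that bond at the transition state of the amino member, 2.44 Å.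

Lengths are one measure; how far each bond has changed is another, and by bond order is meant the Wiberg bond order in the IAO basis, at B3LYP-D3(BJ)/def2-SVP. On that measure the mean share of their change in bond order that the two forming and breaking bonds have made at the transition state of the hydrogen member, 66%, and that at the transition state of the amino member, 69%, are about the same. As for the place of the saddle point on the path, the transition state is late in both members. Within the amino member the two bonds can be told apart: at the transition state of the amino member, C3-C4 is further along than C8-C4. How evenly do the bonds change in each member? By the computed index, the synchronicity at the transition state of the amino member, 0.79, is smaller than that at the transition state of the hydrogen member, 0.92.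

Where does each step end? For the two products, the reaction energy in electronic energy between the minima at the two ends of the path at ωB97M-V/def2-TZVP//B3LYP-D3(BJ)/def2-SVP in the gas phase for the amino member, 57.9 kcal/mol, is higher than that for the hydrogen member, 48.1 kcal/mol.

And the C3-C4 distance at the transition state beside the barrier?

In this pair the lower barrier in electronic energy above the minimum at the reactant end of the path at ωB97M-V/def2-TZVP//B3LYP-D3(BJ)/def2-SVP in the gas phase goes with the longer C3-C4 distance at the transition state.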